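In this case the forecaster had the drawn structures, the bonds that change, the level, the medium and the question asked. It had no number from the calculation and no view of the saddle point. The reaction as drawn is `C[C:3](=[NH:5])[O:8][CH2:6]/[CH:4]=[CH:7]/c1ccccc1Cl>>C[C:3]([NH:5][C@@H:7](c1ccccc1Cl)[CH:4]=[CH2:6])=[O:8]`. As drawn, from left to right, this step is a [3,3]-sigmatropic rearrangement of an allylic imidate to an amide (the Overman type).

In the reactant O8 links C3 to the allylic carbon C6, N5 is double-bonded to C3, and C4 and C7 share the alkene. A methyl group stands on C3 and an ortho-chlorophenyl group on C7. Reading across the arrow, N5-C7 forms and O8-C6 breaks. C3-O8 rises to a double bond and N5-C3 drops to a single bond, while C6-C4 rises to a double bond and C4-C7 drops to a single bond.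

From these structures alone the forecaster reasoned that trading a carbon-nitrogen double bond for a carbon-oxygen double bond would make the step clearly exothermic. It argued that this driving force would push the transition state toward the reactant side. It reasoned that a carbon-oxygen single bond would still have to break largely and that an alkene conjugated with the aryl ring would have to be disrupted. The forecaster inferred its barrier from these costs. The ortho-chlorophenyl group was thought to stabilise partial positive charge at C7 as the carbon-oxygen bond loosened. The forecaster reasoned that the same group would hinder the approach of N5. It concluded that O8-C6 should already be stretched past a single bond, while N5-C7 should remain long. The forecaster judged that the transition state as a whole would be central, roughly midway between the two ends.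

For the energies that follow, here the level is ωB97M-V/def2-TZVP//B3LYP-D3(BJ)/def2-SVP in the gas phase, energies are told in enthalpy and a barrier is measured from the reactant at its lowest located minimum, save where something else is named. Over the whole step the calculation has a reaction energy that comes to -14.3 kcal/mol between the reactant and the product, each at its lowest located minimum, in enthalpy at ωB97M-V/def2-TZVP//B3LYP-D3(BJ)/def2-SVP in the gas phase. On the way there the molecule has to pass a barrier that comes to 39.5 kcal/mol above the reactant at its lowest located minimum, in enthalpy at ωB97M-V/def2-TZVP//B3LYP-D3(BJ)/def2-SVP in the gas phase. The blind forecast of 29.0 kcal/mol for the barrier in enthalpy above the reactant at its lowest located minimum at ωB97M-V/def2-TZVP//B3LYP-D3(BJ)/def2-SVP in the gas phase lies 10.5 kcal/mol under the calculated value.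

At the saddle point the reacting atoms form a ring of six atoms, and its shape is a chair. For the forming bond the calculation has N5-C7 measuring 1.47 Å at the product end of the path and N5-C7 measuring 2.17 Å at the transition state. The forecast of 2.25 Å for N5-C7 is 0.08 Å longer than the calculated value and counts as a hit. On the breaking side the optimised structures give O8-C6 measuring 1.44 Å at the reactant end of the path and O8-C6 measuring 2.00 Å at the transition state. The forecast of 2.05 Å for O8-C6 is 0.05 Å longer than the calculated value and counts as a hit.

The motion across the saddle point appears as a single imaginary frequency of 432i cm-1. N5-C7 makes up 42% of the stretching of the two forming and breaking bonds in the imaginary mode, and O8-C6 makes up 58% of the stretching of the two forming and breaking bonds in the imaginary mode. Along the path the bonds change in one stage.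

In what follows, the bond orders are of Wiberg's kind, in the IAO basis and the charges are IAO charges, at B3LYP-D3(BJ)/def2-SVP. The two bonds named in the drawing stand at an N5-C7 bond order of 0.32 at the transition state and an O8-C6 bond order of 0.36. Around the ring the calculation shows a C3-O8 bond order of 1.38 and an N5-C3 bond order of 1.51. The allyl part of the ring has a C6-C4 bond order of 1.47 and a C4-C7 bond order of 1.41. The two heteroatoms can be followed by charge as well. O8 has a charge of -0.35 e on O8 at the reactant end of the path and a charge of -0.46 e on O8 at the transition state. N5 has a charge of -0.51 e on N5 at the reactant end of the path and a charge of -0.47 e on N5 at the transition state.

How far have the bonds come? N5-C7 stands at 33% of its change in bond order, and O8-C6 stands at 61% of its change in bond order. O8-C6 is further along than N5-C7 at the transition state. The two forming and breaking bonds have made 47% of their change in bond order on average at the transition state, with a synchronicity of 0.70 at the transition state. The blind forecast that the transition state would be central holds: the saddle point is central.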